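`C1CC1[N+:2](=[CH2:7])[O-:5].CN(C)[C:9]#[N:6]`

A cyclopropyl group sits on N2 of the nitrone `C1CC1[N+:2](=[CH2:7])[O-:5]`, and a dimethylamino group sits on C9 of the nitrile `CN(C)[C:9]#[N:6]`; the product drawn from these two molecules is `CN(C)[C:9]1=[N:6][CH2:7][N:2](C2CC2)[O:5]1`. The step drawn here, read from left to right, is a 1,3-dipolar cycloaddition of a nitrone to a nitrile. The reacting atoms of the nitrone are C7, N2 and O5, and those of the nitrile are C9 and N6. In the nitrone, N2 is bonded to O5, to C7 and to a carbon of the cyclopropyl ring. N2 carries a formal positive charge, and O5, joined to it by a single bond, carries a formal negative charge. C7 is a methylene end with two hydrogens and a double bond to N2, and it bears no substituent. In the nitrile, C9 and N6 share a triple bond. C9 is also bonded to the dimethylamino nitrogen, which bears two methyl groups, while N6 is a terminal atom with no substituent. Two new bonds link the molecules. C7-N6 forms between the methylene carbon and the nitrile nitrogen, and O5-C9 forms between the nitrone oxygen and the nitrile carbon. C7-N2 drops to a single bond, and N6-C9 drops to a double bond. What is new in the product is a five-membered ring of C9, N6, C7, N2 and O5 that carries no formal charge: C9 bears O5 and the dimethylamino group and is double-bonded to N6, C7 is a ring methylene, and N2 bears the cyclopropyl group. On geometries from B3LYP-D3(BJ)/def2-SVP throughout: electronic energies in the gas phase, with barriers from the separated molecules. From B3LYP-D3(BJ)/def2-SVP to ωB97M-V/def2-TZVP this step's barrier goes from 9.4 kcal/mol to 13.0 kcal/mol: by +3.6 kcal/mol. The 49 steps of its class computed alike show +3.2 kcal/mol in the median for that change, eight of ten between +1.3 kcal/mol and +4.0 kcal/mol: this step lies inside that span. For a next step of this class computed alike: add the class's median to the barrier at B3LYP-D3(BJ)/def2-SVP and allow for 1.9 kcal/mol: in eight of ten or more of these steps the sum lay that near the barrier at ωB97M-V/def2-TZVP. On this step itself 9.4 kcal/mol with the median added gives 12.6 kcal/mol, 0.4 kcal/mol from the 13.0 kcal/mol at ωB97M-V/def2-TZVP: within that allowance; with nothing added the two barriers lie 3.6 kcal/mol apart; this step is itself among the 49 steps counted.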